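A cyano group sits on a nitrogen, and an aldehyde lies one methylene carbon along the chain from that nitrogen: `N#[C:3][NH:7]C[CH:8]=[O:2]>>N#[C:3][O:2][CH:8]1C[NH:7]1`. By its class are meant the steps of two public data sets, computed anew, that share its pattern of bonds formed, broken and changed in order between the same elements. The reactant is an open chain with no ring in it. N7 bears three groups: the cyano group through C3, one hydrogen, and the methylene carbon. That methylene carbon carries two hydrogens and links N7 to C8. C8 is the aldehyde carbon, with one hydrogen of its own and a double bond to O2. The cyano group keeps its triple bond on both sides of the arrow. No second molecule enters the step and nothing leaves it: reactant and product are isomers, one molecule rearranged. Two bonds form and one breaks, and the carbon-oxygen double bond changes order. N7-C3 breaks, which takes the cyano group off the nitrogen. C3-O2 forms, which puts the cyano group on the oxygen. C8-O2 drops to a single bond. N7-C8 forms and closes an aziridine, a new three-membered ring made of N7, C8 and the methylene carbon. In the product N7 is a ring nitrogen that still bears its hydrogen, and C8 is a ring carbon that bears its hydrogen and the oxygen with the cyano group on it. At the saddle point the reacting atoms N7, C3, O2 and C8 form a ring of four atoms. Counted from the minimum at the reactant end of the path: electronic energies, gas phase, geometries from B3LYP-D3(BJ)/def2-SVP throughout. Between B3LYP/def2-SVP and B3LYP-D3(BJ)/def2-SVP this step's barrier moves by -0.4 kcal/mol: from 81.4 kcal/mol to 81.0 kcal/mol. The 96 steps of its class computed alike show -0.3 kcal/mol in the median for that change, eight of ten between -1.0 kcal/mol and +0.2 kcal/mol: this step lies inside that span. Between B3LYP/def2-SVP and B3LYP-D3(BJ)/def2-SVP the class's median move is small, -0.3 kcal/mol: on a next step of this class computed alike it is the allowance that counts: 0.7 kcal/mol around the barrier at B3LYP/def2-SVP with the median added, as in eight of ten or more of these steps. For this step too the sum came within the allowance: 81.1 kcal/mol, 0.1 kcal/mol from its barrier at B3LYP-D3(BJ)/def2-SVP; without the median added the miss is 0.4 kcal/mol; this step is itself among the 96 steps counted.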